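Start with the reaction as drawn: `CC(=O)/[C:4](C)=[S+:1]/[O-:5].CS[CH:3]=[CH2:7]>>CS[C@H:3]1[C@@:4](C)(C(C)=O)[S:1][O:5][CH2:7]1`. Read the left side with me. C4 carries a methyl group and an acetyl group, and it is double-bonded to S1. S1 bears the positive formal charge and holds O5, which bears the negative one. In the alkene, C3 carries the methylthio group and C7 is a methylene end. Now the right side. Two bonds form, C4-C3 and O5-C7, and C3, C4, S1, O5 and C7 make a ring of five atoms. C4-S1 drops to a single bond, and C3-C7 drops to a single bond.

As drawn, from left to right, this step is a 1,3-dipolar cycloaddition of a sulfine (a thiocarbonyl oxide) to an alkene. This sulfine has two forms, and this step starts from the one with the larger group on carbon across from the oxygen; its barrier and reaction energy count from that form alone.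

The saddle point we want is endo, with the acetyl carbonyl group s-trans to the reacting C4-S1 double bond. How high is its barrier? And what do you count that height from? Those are the two questions for today, and you will see that one saddle point carries several numbers.

One convention for everything below: what follows is electronic energy at ωB97M-V/def2-TZVP on geometries from B3LYP-D3(BJ)/def2-SVP in the gas phase, with each barrier counted from the separated molecules, wherever nothing else is named. How high, then? For this saddle point the calculation gives a barrier of 23.4 kcal/mol at ωB97M-V/def2-TZVP//B3LYP-D3(BJ)/def2-SVP in the gas phase, in electronic energy, above the separated molecules.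

Where else can you start the count? The two partners also form a complex, a minimum at the reactant end of the path. Start from there and you get a barrier of 30.2 kcal/mol at ωB97M-V/def2-TZVP//B3LYP-D3(BJ)/def2-SVP in the gas phase, in electronic energy, above the complex of the two partners. How far apart do those two zeros lie on the method that made the geometries? Counted from the complex of the two partners the barrier in electronic energy at B3LYP-D3(BJ)/def2-SVP in the gas phase is 10.5 kcal/mol higher than counted from the separated molecules. One caution: in a basis of this size each partner borrows the other's basis functions once the two are close, which lowers the complex and the transition state by a few kcal/mol against the separated molecules (basis-set superposition).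

Now keep every structure as it is and change only the method for the energy. What does each one give you? With the saddle point and the minima on both sides kept as optimised at B3LYP-D3(BJ)/def2-SVP, the barrier in electronic energy above the separated molecules in the gas phase comes to 10.0 kcal/mol at B3LYP-D3(BJ)/def2-SVP, 15.0 kcal/mol at M06-2X/6-311+G(d,p), 9.8 kcal/mol at PBE0-D3(BJ)/def2-SVP, 19.1 kcal/mol at PBE0-D3(BJ)/def2-TZVP and 23.4 kcal/mol at ωB97M-V/def2-TZVP. How far does each move from the geometry's own method? With B3LYP-D3(BJ)/def2-SVP as the reference, M06-2X/6-311+G(d,p)//B3LYP-D3(BJ)/def2-SVP gives a barrier, counted from the separated molecules, that is 5.0 kcal/mol higher, in electronic energy in the gas phase. Next, with B3LYP-D3(BJ)/def2-SVP as the reference, PBE0-D3(BJ)/def2-SVP//B3LYP-D3(BJ)/def2-SVP moves the barrier, counted from the separated molecules, by no more than 0.2 kcal/mol, in electronic energy in the gas phase: the two values count as about the same. And the third comparison: with B3LYP-D3(BJ)/def2-SVP as the reference, PBE0-D3(BJ)/def2-TZVP//B3LYP-D3(BJ)/def2-SVP gives a barrier, counted from the separated molecules, that is 9.1 kcal/mol higher, in electronic energy in the gas phase.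

Last, the surroundings. What happens when a continuum takes the place of empty space? Take one solvent with its two models: the barrier, counted from the separated molecules, rises by 2.4 kcal/mol on the way from the gas phase into a conductor-like polarizable continuum model of acetonitrile, at B3LYP-D3(BJ)/def2-SVP, in electronic energy, and the barrier, counted from the separated molecules, rises by 2.0 kcal/mol on the way from the gas phase into the SMD (solvation model based on density) continuum model of acetonitrile, at B3LYP-D3(BJ)/def2-SVP, in electronic energy. Then the second solvent, again with two models: the barrier, counted from the separated molecules, rises by 1.3 kcal/mol on the way from the gas phase into a conductor-like polarizable continuum model of toluene, at B3LYP-D3(BJ)/def2-SVP, in electronic energy, and the barrier, counted from the separated molecules, rises by 1.5 kcal/mol on the way from the gas phase into the SMD (solvation model based on density) continuum model of toluene, at B3LYP-D3(BJ)/def2-SVP, in electronic energy.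

Where does the step lead? The step has a -26.5 kcal/mol reaction energy at B3LYP-D3(BJ)/def2-SVP in the gas phase, in electronic energy, between the minima at the two ends of the path. The calculation finds a -23.5 kcal/mol reaction energy at ωB97M-V/def2-TZVP//B3LYP-D3(BJ)/def2-SVP in the gas phase, in electronic energy, between the minima at the two ends of the path.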